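`COc1cccc[c:5]1[O:7][C:4](SC)=[S:1]>>COc1cccc[c:5]1[S:1][C:4](SC)=[O:7]`

`CS[C:4](=[S:1])[O:7][c:5]1ccccc1C(C)=O>>CS[C:4]([S:1][c:5]1ccccc1C(C)=O)=[O:7]`

Each of the two reactions drawn here, read from left to right, is a 1,3 shift of an aryl group from oxygen to sulfur in O-aryl thiono compounds.

The single change between the two structures lies on the benzene ring: the methoxy member carries a methoxy group at the position where the acetyl member carries an acetyl group. The methoxy group is bonded to the ring through its oxygen, the acetyl group through its carbonyl carbon. In each member that group stands on the ring carbon next to C5, a neighbour of a reacting atom and itself outside the bonds that change. Apart from that group, the two reactants are built alike: ring carbon C5 is bonded to O7, O7 is bonded to C4, and C4 bears a methylthio group and a double bond to S1. In both reactions C5-S1 forms and C5-O7 breaks in the same step. As drawn, O7-C4 rises to a double bond and C4-S1 drops to a single bond. Each product has the ring on S1, and C4 is now a carbonyl carbon bonded to O7, S1 and the sulfur of the methylthio group. The methoxy group and the acetyl group keep their place next to C5 in the products.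

Both media use one set of geometries, optimised in the gas phase; the zero of both barriers is the reactant at its lowest located minimum; a gap is called only where it is larger than 1.0 kcal/mol; the barriers are given in electronic energy, all of them at B3LYP-D3(BJ)/def2-SVP. For the methoxy member the barrier in the gas phase is 41.5 kcal/mol, for the acetyl member it is 38.7 kcal/mol; between the two lies a gap of 2.8 kcal/mol, the acetyl member being the lower. In a conductor-like polarizable continuum model of acetonitrile the barrier is 42.2 kcal/mol for the methoxy member and 39.0 kcal/mol for the acetyl member; between the two lies a gap of 3.2 kcal/mol, the acetyl member being the lower. Set against the gas phase, the conductor-like model of acetonitrile moves the methoxy member's barrier by +0.7 kcal/mol and the acetyl member's by +0.3 kcal/mol: the gap (the acetyl member's barrier less the methoxy member's) goes from -2.8 kcal/mol to -3.2 kcal/mol and so moves by 0.4 kcal/mol. Taking the counted pairs of the class together, 43 pairs of 48 reactions, a barrier's move has a median size of 0.3 kcal/mol, a gap's move one of 0.1 kcal/mol, and eight of ten gaps move by no more than 0.4 kcal/mol; counted over the 13 pairs whose gap is called in the gas phase: the same order in the conductor-like model of acetonitrile in 13, the other order in none, too close to call in none; the count takes in this pair too. Turning to a further pair of the class, the gap in the gas phase carries over to the conductor-like model of acetonitrile as it is, within 0.4 kcal/mol in eight cases of ten; a single barrier is another matter: its median move, 0.3 kcal/mol, is at least twice the gap's, 0.1 kcal/mol; these numbers leave aside how near the continuum model comes to the truth. The gap of this pair moves by 0.4 kcal/mol, which lies within the 0.4 kcal/mol that covers eight cases of ten; the acetyl member has the lower barrier in the gas phase and in the conductor-like model of acetonitrile alike: the order holds.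

How often such an estimate holds was counted on some computed cases of the class; for further cases it may hold less often.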